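`CC(C)/[CH:3]=[S+:6]/[O-:4].C[C:5](c1ccco1)=[CH2:8]>>CC(C)[C@@H:3]1[S:6][O:4][C@@:5](C)(c2ccco2)[CH2:8]1`

`CC(C)/[CH:3]=[S+:6]/[O-:4].CC[C:5](C)=[CH2:8]>>CC[C@@:5]1(C)[O:4][S:6][C@H:3](C(C)C)[CH2:8]1`

The two reactions shown share their class: either one, taken from left to right as drawn, is a 1,3-dipolar cycloaddition of a sulfine (a thiocarbonyl oxide) to an alkene.

The 2-furyl member and the ethyl member have the same sulfine on the left-hand side: C3 carries an isopropyl group and one hydrogen and is doubly bonded to S6, which bears a formal positive charge, and S6 is bonded to O4, which bears a formal negative charge. The other molecule on the left-hand side of each reaction is an alkene with a double bond between C5 and C8; C8 is a methylene end, and C5 carries a methyl group and one further group. The right-hand side of each reaction is a single molecule without formal charges, a saturated five-membered ring that runs through C3, S6, O4, C5 and C8. Each product is drawn as one stereoisomer, with stereocentres at C3 and C5. Two bonds form: C3-C8 and O4-C5. C3-S6 drops to a single bond, and C8-C5 drops to a single bond. The one group that differs stands directly on C5, an atom whose bonds change. In the 2-furyl member it is a 2-furyl group, a five-membered ring of four carbons and one oxygen, attached through the carbon next to that oxygen. In the ethyl member it is an ethyl group, attached through its methylene carbon. On the left-hand side this group sits on the alkene carbon C5; on the right-hand side it sits on the ring carbon C5, which is bonded to O4 and C8.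

Both reaction energies are defined alike: the difference between the separate, relaxed molecules of the two sides, with the left-hand side subtracted; two reaction energies within 1.0 kcal/mol of each other are too close to call; otherwise the more negative one is named as the lower; at neither level is a structure relaxed again: reactants and products stand as optimised at B3LYP-D3(BJ)/def2-SVP; neither the kind of energy nor the medium changes: each number is an electronic reaction energy in the gas phase.

For the reaction energy at M06-2X/def2-TZVP the calculation returns -34.6 kcal/mol for the 2-furyl member and -38.9 kcal/mol for the ethyl member, so that the ethyl member lies 4.3 kcal/mol lower.

The 2-furyl member has a reaction energy of -35.2 kcal/mol at ωB97M-V/def2-TZVP, the ethyl member one of -38.7 kcal/mol; the two differ by 3.5 kcal/mol, with the ethyl member the lower.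

Subtracting the 2-furyl member's reaction energy from the ethyl member's gives the energy of a formal exchange: the ethyl member's reaction forwards, the 2-furyl member's backwards.

As the level changes, the 2-furyl member's reaction energy shifts by -0.6 kcal/mol, the ethyl member's by +0.2 kcal/mol; the difference was -4.3 kcal/mol and becomes -3.5 kcal/mol: a change of 0.8 kcal/mol.

For 480 pairs from 376 reactions of the class, one reaction energy shifts by 0.6 kcal/mol and a pair's difference by 0.3 kcal/mol (median sizes); in eight pairs out of ten the difference changes by 0.7 kcal/mol at most; a lower member is named at M06-2X/def2-TZVP in 354 pairs; at ωB97M-V/def2-TZVP that member stays lower in 334, gives way in none, and the call is too close in 20; that count includes this pair.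

For one more pair from the class, the difference at M06-2X/def2-TZVP is kept as the estimate at ωB97M-V/def2-TZVP, with 0.7 kcal/mol either way covering eight cases out of ten; the lower member stays the lower in 334 of 354 pairs that can be ranked; for a single reaction energy the median shift is 0.6 kcal/mol, two times the difference's 0.3 kcal/mol or more; what is measured is the change of level, not the error of either level.

For this pair the rule is off by 0.8 kcal/mol, a miss outside the 0.7 kcal/mol that covers eight pairs in ten; the ethyl member stays the lower member, at M06-2X/def2-TZVP and at ωB97M-V/def2-TZVP.

How often such an estimate holds was counted on some computed cases of the class; for further cases it may hold less often.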